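`CC(C)[C:1]1=[CH:5][CH2:6][C:3](=O)[O:4][C@H:8]1C>>CC(C)/[C:1]([CH:5]=[CH2:6])=[CH:8]\C.O=[C:3]=[O:4]`

`C[C@H:8]1[O:4][C:3](=O)[CH2:6][CH:5]=[C:1]1C(=O)C(F)(F)F>>C/[CH:8]=[C:1](\C(=O)C(F)(F)F)[CH:5]=[CH2:6].O=[C:3]=[O:4]`

The two reactions drawn here belong to one class: read from left to right, each is a retro-hetero-Diels-Alder loss of carbon dioxide from a 3,6-dihydro-2-pyranone to a diene.

The isopropyl member and the trifluoroacetyl member share the same six-membered ring, and it is worth walking round it atom by atom: C1, C5, C6, C3, O4, C8, then back to C1. This is a cyclic ester. C3 is the ester carbonyl carbon, O4 is the ring oxygen, C1 and C5 carry the ring double bond, C6 is a ring methylene, and C8 carries a methyl group. Two bonds break, C6-C3 and C8-O4, and the ring falls open. No bond forms between atoms that were apart in the starting ring. C6-C5 rises to a double bond, C1-C8 rises to a double bond, and C5-C1 drops to a single bond. O4-C3 rises to a double bond in the departing fragment.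

The one thing changed is the group on C1: an isopropyl group in the isopropyl member, and in the trifluoroacetyl member a ketone carbonyl bearing a trifluoromethyl group. C1 keeps its bond to that group throughout. C1 is a ring carbon whose two ring bonds both change order, and it stands next to C8, which loses its bond to O4. Each member gives carbon dioxide and an open-chain diene, with the changed group still on C1 and the methyl group on C8.

No structure is optimised anew for either level: the geometries are those of B3LYP-D3(BJ)/def2-SVP; every barrier below is an electronic energy in the gas phase; both members' barriers are counted from the reactant at its lowest located minimum; no lower barrier is named where the two lie within 1.0 kcal/mol. For the isopropyl member the barrier at B3LYP/def2-SVP is 37.7 kcal/mol, for the trifluoroacetyl member it is 38.6 kcal/mol; the gap, 0.9 kcal/mol, is too close to call. The isopropyl member's barrier stands at 36.9 kcal/mol and the trifluoroacetyl member's at 38.1 kcal/mol at B3LYP-D3(BJ)/def2-SVP, a gap of 1.2 kcal/mol with the isopropyl member as the lower. Between B3LYP/def2-SVP and B3LYP-D3(BJ)/def2-SVP the two barriers move by -0.8 kcal/mol (the isopropyl member) and -0.5 kcal/mol (the trifluoroacetyl member); taken as the trifluoroacetyl member's barrier less the isopropyl member's, the gap is +0.9 kcal/mol at B3LYP/def2-SVP and +1.2 kcal/mol at B3LYP-D3(BJ)/def2-SVP, a move of 0.3 kcal/mol. Over 387 counted pairs, made of 306 reactions of this class, a gap moves by 0.4 kcal/mol in the median where a barrier moves by 0.9 kcal/mol (sizes alone), and by 1.0 kcal/mol or less in eight pairs of ten; among the 253 pairs with a called gap at B3LYP/def2-SVP the order is the same at B3LYP-D3(BJ)/def2-SVP for 236, the other way round for none and too close to call for 17; the count holds this pair too. When a further pair of the class is taken up, the gap at B3LYP/def2-SVP carries over to B3LYP-D3(BJ)/def2-SVP as it is, within 1.0 kcal/mol in eight cases of ten; a barrier by itself moves by 0.9 kcal/mol in the median, at least twice as far as a gap (0.4 kcal/mol); the 1.0 kcal/mol comes from the spread of the gaps' moves and holds nothing of the error of either level. With 0.3 kcal/mol, the move of this pair's gap lies within the 1.0 kcal/mol that eight of ten keep; at B3LYP/def2-SVP the two are too close to call; at B3LYP-D3(BJ)/def2-SVP the isopropyl member has the lower barrier.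

How often such an estimate holds was counted on some computed cases of the class; for further cases it may hold less often.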